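What sits on the reacting atoms, before anything is claimed about them? The drawing is `COC(=O)C[C:1]#[N+:3][S-:6].CO/[CH:4]=[CH:8]/C>>COC(=O)C[C:1]1=[N:3][S:6][C@@H:8](C)[C@@H:4]1OC`. C1 carries a methylene that leads to the methyl ester group, and it is bound to N3, which carries S6. N3 has a formal positive charge and S6 a formal negative one. In the other molecule, C4 bears a methoxy group and C8 a methyl group. On the right, C1-C4 and S6-C8 are new bonds, and C4-C8 drops to a single bond. C1-N3 is drawn triple on the left and double on the right. The drawn product holds a five-membered ring.

The step drawn here, read from left to right, is a 1,3-dipolar cycloaddition of a nitrile sulfide to an alkene.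

What should one expect from the structures alone? The forecaster reasoned that the dipole should be a high-energy one that reacts readily. It argued that two weak pi bonds should give way to two new sigma bonds, so the step should run strongly toward the product. The forecaster thought the sulfur-nitrogen and carbon-sulfur single bonds should temper that release. For the climb, the alkene should interact well with a low-lying empty orbital of the dipole. The forecaster judged that joining C1 to the methoxy-bearing C4 should be the less natural pairing and should cost some energy. The methyl and methoxy groups should add some further resistance.

How high is the barrier, and what kind of energy is being quoted? Unless something else is named, an energy here is an electronic energy at ωB97M-V/def2-TZVP on geometries from B3LYP-D3(BJ)/def2-SVP in the gas phase, and a barrier is counted from the separated molecules. The calculation finds an 11.1 kcal/mol barrier in electronic energy above the separated molecules at ωB97M-V/def2-TZVP//B3LYP-D3(BJ)/def2-SVP in the gas phase. The blind forecast of 12.0 kcal/mol for the barrier in electronic energy above the separated molecules at ωB97M-V/def2-TZVP//B3LYP-D3(BJ)/def2-SVP in the gas phase was 0.9 kcal/mol too high, which counts as a hit.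

Is a bare electronic energy the right quantity to quote? The first correction brings an 11.9 kcal/mol barrier in electronic energy with zero-point energy above the separated molecules at ωB97M-V/def2-TZVP//B3LYP-D3(BJ)/def2-SVP in the gas phase. The next kind of energy has an 11.5 kcal/mol barrier in enthalpy above the separated molecules at ωB97M-V/def2-TZVP//B3LYP-D3(BJ)/def2-SVP in the gas phase. Free energy then comes in with a 25.3 kcal/mol barrier in free energy (harmonic, 1 atm) above the separated molecules at ωB97M-V/def2-TZVP//B3LYP-D3(BJ)/def2-SVP in the gas phase.

Does the handling of soft vibrations matter, and the standard state? The treatment of low modes after Grimme gives each vibration an entropy between that of a harmonic oscillator and that of a free rotor, closer to the rotor the softer the vibration, while zero-point energy and enthalpy stay harmonic. This treatment, with the other standard state, yields a 24.0 kcal/mol barrier in free energy (low modes after Grimme, 1 M) above the separated molecules at ωB97M-V/def2-TZVP//B3LYP-D3(BJ)/def2-SVP in the gas phase.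

Does the functional matter as well? Now the geometries stay and the levels change. With the saddle point and the minima on both sides kept as optimised at B3LYP-D3(BJ)/def2-SVP, the barrier in electronic energy above the separated molecules in the gas phase comes to 5.3 kcal/mol at B3LYP-D3(BJ)/def2-SVP, 16.0 kcal/mol at B3LYP/6-31G(d), 12.8 kcal/mol at M06-2X/def2-TZVP, 8.1 kcal/mol at PBE0-D3(BJ)/def2-TZVP and 11.1 kcal/mol at ωB97M-V/def2-TZVP.

What does a surrounding continuum do to the climb? Going from the gas phase to the SMD (solvation model based on density) continuum model of acetonitrile at B3LYP-D3(BJ)/def2-SVP, in electronic energy, raises the barrier, counted from the separated molecules, by 4.9 kcal/mol. Going from the gas phase to the SMD (solvation model based on density) continuum model of toluene at B3LYP-D3(BJ)/def2-SVP, in electronic energy, raises the barrier, counted from the separated molecules, by 3.4 kcal/mol.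

Where does the step lead? The path shows a -41.5 kcal/mol reaction energy in electronic energy between the minima at the two ends of the path at ωB97M-V/def2-TZVP//B3LYP-D3(BJ)/def2-SVP in the gas phase. The two sides have a -51.4 kcal/mol reaction energy in electronic energy between the separate, relaxed molecules of the two sides at ωB97M-V/def2-TZVP//B3LYP-D3(BJ)/def2-SVP in the gas phase. The blind forecast of -48.0 kcal/mol for the reaction energy in electronic energy between the separate, relaxed molecules of the two sides at ωB97M-V/def2-TZVP//B3LYP-D3(BJ)/def2-SVP in the gas phase was 3.4 kcal/mol too high.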